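I start with what is drawn. The substrate is `N#Cc1ccc([CH2:9][Br:8])cc1`. C9 is a methylene carbon. It carries Br8 on one side and a benzene ring on the other. A cyano group sits on that ring, para to C9. The other partner is a free bromide ion, `[Br-:4]`. The bond Br4-C9 forms. The bond C9-Br8 breaks. The product `N#Cc1ccc([CH2:9][Br:4])cc1` is the same molecule again, with a bromide ion set free. I commit to that: an exchange of one bromine for another at C9.

What would one say without numbers? The forecaster reasoned that entering and leaving group are the same element, so the two sides should have the same energy. For the barrier, the forecaster argued that the ring next to the reacting carbon should spread out the charge at the transition state and ease the exchange. It reasoned that the cyano group would help somewhat further. The forecaster thought that bromide should serve well both as nucleophile and as leaving group. It also expected the polar medium to stabilise the small free ion better than the diffuse transition state, which would add to the barrier.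

Now I need an energy, and a convention with it: energies are given in electronic energy at ωB97M-V/def2-TZVP//B3LYP-D3(BJ)/ma-def2-SVP (with p functions on hydrogen) in a conductor-like polarizable continuum model of acetonitrile, unless something else is named, and a barrier is counted from the separated molecules; the geometries were optimised in that medium too. For the two sides of the exchange I find a reaction energy of 0.0 kcal/mol in electronic energy between the separate, relaxed molecules of the two sides at ωB97M-V/def2-TZVP//B3LYP-D3(BJ)/ma-def2-SVP (with p functions on hydrogen) in a conductor-like polarizable continuum model of acetonitrile. The blind forecast of 0.0 kcal/mol for the reaction energy in electronic energy between the separate, relaxed molecules of the two sides at ωB97M-V/def2-TZVP//B3LYP-D3(BJ)/ma-def2-SVP (with p functions on hydrogen) in a conductor-like polarizable continuum model of acetonitrile is exactly the calculated value and counts as a hit.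

Next, the height of the saddle point. The climb comes out as a 15.6 kcal/mol barrier in electronic energy above the separated molecules at ωB97M-V/def2-TZVP//B3LYP-D3(BJ)/ma-def2-SVP (with p functions on hydrogen) in a conductor-like polarizable continuum model of acetonitrile. On that height, the blind forecast of 14.0 kcal/mol for the barrier in electronic energy above the separated molecules at ωB97M-V/def2-TZVP//B3LYP-D3(BJ)/ma-def2-SVP (with p functions on hydrogen) in a conductor-like polarizable continuum model of acetonitrile lies 1.6 kcal/mol under the calculated value and counts as a hit.

From where do I count? There is a second starting point to try. From it the same saddle point stands as an 18.1 kcal/mol barrier in electronic energy above the complex of the two partners at ωB97M-V/def2-TZVP//B3LYP-D3(BJ)/ma-def2-SVP (with p functions on hydrogen) in a conductor-like polarizable continuum model of acetonitrile. At the geometry's own level, counted from the complex of the two partners the barrier in electronic energy at B3LYP-D3(BJ)/ma-def2-SVP (with p functions on hydrogen) in a conductor-like polarizable continuum model of acetonitrile is 1.8 kcal/mol higher than counted from the separated molecules. One caution: in a basis of this size each partner borrows the other's basis functions once the two are close, which lowers the complex and the transition state by a few kcal/mol against the separated molecules (basis-set superposition).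

Then the level of theory, with the structures kept fixed: on the geometries optimised at B3LYP-D3(BJ)/ma-def2-SVP (with p functions on hydrogen), the saddle point's and those of the minima on both sides, the barrier in electronic energy above the separated molecules in a conductor-like polarizable continuum model of acetonitrile comes to 9.8 kcal/mol at B3LYP-D3(BJ)/ma-def2-SVP (with p functions on hydrogen), 9.1 kcal/mol at B3LYP-D3(BJ)/def2-TZVP, 15.6 kcal/mol at M06-2X/def2-TZVP and 15.6 kcal/mol at ωB97M-V/def2-TZVP.

Last, the medium. For dichloromethane, going from the gas phase to a conductor-like polarizable continuum model of dichloromethane at B3LYP-D3(BJ)/ma-def2-SVP (with p functions on hydrogen), both on the geometries optimised in a conductor-like polarizable continuum model of acetonitrile, in electronic energy, raises the barrier, counted from the separated molecules, by 21.0 kcal/mol. For acetonitrile, going from the gas phase to a conductor-like polarizable continuum model of acetonitrile at B3LYP-D3(BJ)/ma-def2-SVP (with p functions on hydrogen), both on the geometries optimised in a conductor-like polarizable continuum model of acetonitrile, in electronic energy, raises the barrier, counted from the separated molecules, by 22.9 kcal/mol. For water, going from the gas phase to a conductor-like polarizable continuum model of water at B3LYP-D3(BJ)/ma-def2-SVP (with p functions on hydrogen), both on the geometries optimised in a conductor-like polarizable continuum model of acetonitrile, in electronic energy, raises the barrier, counted from the separated molecules, by 23.3 kcal/mol.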